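The opening thought on seeing `Clc1ccccc1[N+:3]#[C-:10].C[c:2]1[n:7][n:8][c:11](C)[n:5][n:4]1>>C[C@:2]12/[C:10](=[N:3]\c3ccccc3Cl)[C@:11](C)([N:8]=[N:7]1)[N:5]=[N:4]2` is of a single carbon, C10, that ends up bonded to both C2 and C11. The step drawn here, read from left to right, is a [4+1] cycloaddition of an isocyanide to a 1,2,4,5-tetrazine. Partner A is `[C-:10]#[N+:3]c1ccccc1Cl`, which bears N3 and C10, and partner B is `C[c:2]1[n:7][n:8][c:11](C)[n:5][n:4]1`, which bears C2, N4, N5, N7, N8 and C11. The ring of partner B has six atoms, C2 and C11 stand opposite one another in it, and each of these two carbons bears a methyl group. Partner A carries an ortho-chloro aryl group on N3. Two bonds form, C10-C2 and C10-C11, and the product is a bridged bicycle in which N4-N5 and N8-N7 are drawn as double bonds and C10-N3 as an exocyclic double bond.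

The forecaster reasoned that the isocyanide carbon would behave like a carbene equivalent, giving its lone pair to the ring and taking density back from it. The forecaster thought that the ring would have to fold into a boat for both C2 and C11 to reach C10. It reasoned that the two methyl groups would make these ring carbons less electrophilic and would get in the way of the attack. It also reasoned that the aryl group would lower the nucleophilicity of C10. The forecaster judged that the ring would stay strongly electron-deficient and that C10 would remain a good donor. It expected a barrier above that of an unsubstituted tetrazine. The forecaster pictured C10 leaning toward one ring carbon, with that bond forming first and the other carbon trailing. It expected C10-C11 to be the more advanced bond and C10-C2 to be the longer one. Both bonds should stay much longer than their final lengths. The forecaster concluded that ring folding and charge transfer would be substantial enough to make the transition state central.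

The energy of the step comes next, and energies are given in free energy (harmonic, 1 atm) at ωB97M-V/def2-TZVP//B3LYP-D3(BJ)/def2-SVP in the gas phase, unless something else is named, and a barrier is counted from the complex of the two partners. How high is the climb? With the saddle point and the minima on both sides kept as optimised at B3LYP-D3(BJ)/def2-SVP, the barrier in free energy (harmonic, 1 atm) above the complex of the two partners in the gas phase comes to 21.7 kcal/mol at B3LYP-D3(BJ)/def2-SVP, 21.5 kcal/mol at B3LYP/6-31G(d), 23.2 kcal/mol at ωB97X-D/6-311+G(d,p), 22.7 kcal/mol at ωB97X-D/def2-SVP and 23.9 kcal/mol at ωB97M-V/def2-TZVP. The blind forecast of 22.0 kcal/mol for the barrier in free energy (harmonic, 1 atm) above the complex of the two partners at ωB97M-V/def2-TZVP//B3LYP-D3(BJ)/def2-SVP in the gas phase lies 1.9 kcal/mol under the calculated value and counts as a hit. The balance of the step is a reaction energy in free energy (harmonic, 1 atm) between the minima at the two ends of the path at ωB97M-V/def2-TZVP//B3LYP-D3(BJ)/def2-SVP in the gas phase that comes to 0.4 kcal/mol, and the path runs in one stage.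

The frontier orbitals can be paired in two ways. In one pairing stand the HOMO of partner A at -7.2 eV at B3LYP-D3(BJ)/def2-SVP and the LUMO of partner B at -2.8 eV at B3LYP-D3(BJ)/def2-SVP. In the other stand the HOMO of partner B at -6.3 eV at B3LYP-D3(BJ)/def2-SVP and the LUMO of partner A at -1.7 eV at B3LYP-D3(BJ)/def2-SVP. The gap from the HOMO of partner A to the LUMO of partner B at B3LYP-D3(BJ)/def2-SVP, 4.4 eV, and the gap from the HOMO of partner B to the LUMO of partner A at B3LYP-D3(BJ)/def2-SVP, 4.6 eV, are about the same.

Now the geometry of the saddle point. The optimised structure has a C10-C2 distance of 2.03 Å at the transition state, on the way to a C10-C2 distance of 1.56 Å at the product end of the path. The blind forecast of 2.45 Å for C10-C2 at the transition state is 0.42 Å longer than the calculated value. The second new bond comes with a C10-C11 distance of 2.08 Å, on the way to a C10-C11 distance of 1.55 Å at the product end of the path. The blind forecast of 2.05 Å for C10-C11 at the transition state is 0.03 Å shorter than the calculated value and counts as a hit.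

What remains is the electronic state of the saddle point, and charges are IAO charges and bond orders are Wiberg bond orders in the IAO basis, at B3LYP-D3(BJ)/def2-SVP. Between the partners, partner A has given up 0.17 e of charge at the transition state, and partner B has taken up 0.17 e of charge at the transition state. The attacking atom of partner A appears as C10 with a charge of -0.08 e at the reactant end of the path and then as C10 with a charge of 0.08 e at the transition state. The new bonds carry a bond order of 0.39 for C10-C2 and a bond order of 0.36 for C10-C11. Inside the ring, the two nitrogen-nitrogen bonds show a bond order of 1.60 for N4-N5 and a bond order of 1.60 for N8-N7. The isocyanide unit shows a bond order of 2.40 for C10-N3. How far has each new bond come? C10-C2 stands at 44% of its change in bond order, and C10-C11 stands at 40% of its change in bond order. On average the two forming bonds stand at 42% of their change in bond order, with a synchronicity of 0.95 at the transition state. The blind forecast that the transition state would be central holds: the transition state is central.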